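A: The forecaster had the drawn structures, the bonds that change, the level and the medium. It had no number from the calculation: no energy, no distance, no bond order. This is what it looked at: `CC(C)(C)[S@@:3](=[O:4])[S:7][CH2:5]C1CC1>>CC(C)(C)[S:3][OH:4].C1CC1[CH:5]=[S:7]`

B: Read the drawing to me. Which atoms are joined in the reactant?

A: S3 carries the tert-butyl group, is double-bonded to O4 and is joined to S7. S7 is joined to C5, and C5 bears the cyclopropyl ring and H5. The step drawn here, read from left to right, is a syn elimination of a thiosulfinate over five centres, giving a thiocarbonyl compound and a sulfenic acid.

B: What has to change on the way across?

A: H5-O4 forms, while H5-C5 and S7-S3 break. C5-S7 rises to a double bond and S3-O4 drops to a single bond. At the transition state the reacting atoms O4, S3, S7, C5 and H5 form a ring of five atoms.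

B: How did the forecaster get from that drawing to a barrier?

A: The forecaster reasoned that O4 would act as a good internal base and reach across the ring for H5. It thought the electrons of H5-C5 would fall into the new carbon-sulfur pi bond. The forecaster argued that the sulfur-sulfur bond was weak and long, and that this should ease the step.

B: Was anything expected to pull the other way?

A: The forecaster thought the thiocarbonyl product a weak pi system. That weakness was expected to push the transition state toward the product. The forecaster judged the two influences against each other and named a figure for the barrier.

B: And where should the hydrogen have stood?

A: The forecaster pictured H5 roughly midway between C5 and O4. It expected H5-C5 to be stretched and H5-O4 to be already formed, and it guessed a length for each. The forecaster concluded that the transition state would be central.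

B: Now the calculation. How high is the climb?

A: For everything that follows, energies are given in electronic energy at ωB97M-V/def2-TZVP//B3LYP-D3(BJ)/def2-SVP in the gas phase and a barrier is counted from the reactant at its lowest located minimum, unless something else is named. The step as a whole carries a reaction energy that comes to 18.5 kcal/mol between the separate, relaxed molecules of the two sides, in electronic energy at ωB97M-V/def2-TZVP//B3LYP-D3(BJ)/def2-SVP in the gas phase. For the climb the calculation gives a barrier of 28.4 kcal/mol above the reactant at its lowest located minimum, in electronic energy at ωB97M-V/def2-TZVP//B3LYP-D3(BJ)/def2-SVP in the gas phase. The blind forecast of 27.0 kcal/mol for the barrier in electronic energy above the reactant at its lowest located minimum at ωB97M-V/def2-TZVP//B3LYP-D3(BJ)/def2-SVP in the gas phase came out 1.4 kcal/mol too low, which counts as a hit.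

B: Which motion carries the molecule over the saddle point?

A: The optimised structure has a single imaginary frequency of 1349i cm-1. H5-C5 makes up 52% of the stretching of the three forming and breaking bonds in the imaginary mode, and H5-O4 makes up 48% of the stretching of the three forming and breaking bonds in the imaginary mode. S7-S3 makes up 0% of the stretching of the three forming and breaking bonds in the imaginary mode.

B: Take the lengths one at a time, starting with the bond that gives up H5.

A: The path opens with an H5-C5 distance of 1.11 Å at the reactant end of the path, and the saddle point has an H5-C5 distance of 1.38 Å at the transition state. The forecast of 1.35 Å for H5-C5 came out 0.03 Å too short, which counts as a hit.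

B: What about the oxygen side of the hydrogen?

A: The path closes with an H5-O4 distance of 0.98 Å at the product end of the path, and the saddle point has an H5-O4 distance of 1.22 Å at the transition state. The forecast of 1.25 Å for H5-O4 came out 0.03 Å too long, which counts as a hit.

B: And the sulfur-sulfur bond?

A: It runs from an S7-S3 distance of 2.24 Å at the reactant end of the path to an S7-S3 distance of 2.60 Å at the transition state.

B: What do the bond orders say at that point?

A: Bond orders are Wiberg bond orders in the IAO basis and charges are IAO charges, at B3LYP-D3(BJ)/def2-SVP. The saddle point has H5-O4 with a bond order of 0.46 at the transition state, H5-C5 with a bond order of 0.42 and S7-S3 with a bond order of 0.41. The bond order of H5-C5 at the transition state, 0.42, and that of S7-S3, 0.41, are about the same. Beside them stand C5-S7 with a bond order of 1.35 at the transition state and S3-O4 with a bond order of 1.10.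

B: Where does the charge go?

A: Oxygen shows a charge of -0.79 e on O4 at the reactant end of the path, then a charge of -0.64 e on O4 at the transition state. Sulfur shows a charge of 0.90 e on S3 at the reactant end of the path, then a charge of 0.63 e on S3 at the transition state. The travelling hydrogen shows a charge of 0.16 e on H5 at the reactant end of the path, then a charge of 0.24 e on H5 at the transition state.

B: How do the two bonds to the hydrogen relate along the way?

A: Along the path H5-C5 and H5-O4 change together, and H5-C5 and H5-O4 are about equally far along at the transition state. The path runs in one stage.

B: How far has each bond come at the saddle point?

A: H5-O4 stands at 53% of its change in bond order at the transition state, H5-C5 stands at 55% of its change in bond order, and S7-S3 stands at 48% of its change in bond order. The three forming and breaking bonds have made 52% of their change in bond order on average. The blind forecast that the transition state would be central holds: the saddle point is central.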